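In the reactant `O=[C:8]1[CH2:1][C:7](Cl)=[CH:4][CH2:6][O:9]1`, the carbonyl carbon C8 carries a doubly bound oxygen and is joined to the ring oxygen O9 and to the methylene carbon C1. C1 is joined in turn to C7, which bears the chlorine and is doubly bound to C4. C4 is linked to a second methylene carbon, C6, which is bonded to O9. The drawn molecule is a six-membered ring. Carbon dioxide `O=[C:8]=[O:9]` and the chlorinated diene `[CH2:6]=[CH:4][C:7](=[CH2:1])Cl` are the products. Two bonds must break, C1-C8 and C6-O9. C1-C7 rises to a double bond, C4-C6 rises to a double bond, O9-C8 rises to a double bond, and C7-C4 drops to a single bond.

From these structures one would expect the reverse of a hetero Diels-Alder addition. The forecaster reasoned that a single transition state should carry the whole change with no intermediate on the way. It concluded that the path should run in one stage. The forecaster judged C6-O9 to be weaker and more polar than C1-C8. It reasoned that C6-O9 should change first and that C1-C8 should break later. The forecaster pictured a central transition state with both bonds stretched and the diene partly formed. The forecaster reasoned that loss of carbon dioxide from such a ring should require heating, and it guessed a barrier to suit.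

Two conventions apply to everything that comes next. Unless something else is named, an energy here is an electronic energy at B3LYP-D3(BJ)/def2-SVP in the gas phase, and a barrier is counted from the minimum at the reactant end of the path. The bond orders are of Wiberg's kind, in the IAO basis.

Along the path itself, the lengths and bond orders of the two breaking bonds are what there is to look at in the molecule. 1% into the stretch of the path in which the bonds change, the electronic energy at B3LYP-D3(BJ)/def2-SVP in the gas phase stands at 10.9 kcal/mol above the minimum at the reactant end of the path; C1-C8 is 1.53 Å long (bond order 0.93), C6-O9 is 1.57 Å long (0.86).

Where, then, does the saddle point lie, and how do the same two bonds stand there? The transition state comes at 52% of the stretch of the path in which the bonds change. 52% into the stretch of the path in which the bonds change, the electronic energy at B3LYP-D3(BJ)/def2-SVP in the gas phase stands at 39.4 kcal/mol above the minimum at the reactant end of the path; C1-C8 is 1.77 Å long (bond order 0.62), C6-O9 is 2.19 Å long (0.28). At the transition state, C1-C8 is less advanced than C6-O9. The blind forecast that the transition state would be central holds: judged by how far the bond changes have come, the transition state is central.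

How high is this saddle point? The calculation places it at a barrier of 39.4 kcal/mol in electronic energy above the minimum at the reactant end of the path at B3LYP-D3(BJ)/def2-SVP in the gas phase. Beside it stands a barrier of 44.8 kcal/mol in electronic energy above the minimum at the reactant end of the path at ωB97M-V/def2-TZVP//B3LYP-D3(BJ)/def2-SVP in the gas phase. The blind forecast of 38.0 kcal/mol for the barrier in electronic energy above the minimum at the reactant end of the path at B3LYP-D3(BJ)/def2-SVP in the gas phase lies 1.4 kcal/mol under the calculated value and counts as a hit.

Where along the stretch does each breaking bond reach the middle of its change? C6-O9 reaches half of its change at 40% of the stretch of the path in which the bonds change. In the same stretch, C1-C8 reaches half of its change at 61% of that stretch. The blind forecast that C6-O9 would change before C1-C8 along the path holds: along the path C1-C8 lags behind C6-O9.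

Toward the product end, attention returns to the same two bonds as the carbon dioxide and the diene come apart. 97% into the stretch of the path in which the bonds change, the electronic energy at B3LYP-D3(BJ)/def2-SVP in the gas phase stands at 17.9 kcal/mol above the minimum at the reactant end of the path; C1-C8 is 2.34 Å long (bond order 0.09), C6-O9 is 2.50 Å long (0.02).

The shape of the whole path remains to be stated. The blind forecast that the path would run in one stage holds: along the path the bonds change in one stage.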